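Two bonds have to break in `COC[C:8]1(COC)[N:4]=[N:5][CH2:2][S:1]1>>COC[C-:8](COC)[S+:1]=[CH2:2].[N:4]#[N:5]`: C2-N5 and N4-C8. The step drawn here, read from left to right, is a loss of dinitrogen from a 2,5-dihydro-1,3,4-thiadiazole to a reactive thiocarbonyl ylide, which goes on to a thiirane in the Barton-Kellogg olefination. The reactant `COC[C:8]1(COC)[N:4]=[N:5][CH2:2][S:1]1` is a five-membered ring running S1, C2, N5, N4, C8 and back to S1, with a double bond between N4 and N5. C2 is a methylene carbon between S1 and N5. C8 is a quaternary carbon between S1 and N4, and it carries two methoxymethyl groups, each joined through its methylene end. S1 is a ring sulfur with two single bonds to carbon and no formal charge. The two breaking bonds are those that tie the nitrogen pair into the ring, and no new pair of atoms becomes bonded. The nitrogen pair leaves as `[N:4]#[N:5]`, where N5-N4 is drawn as a triple bond. What remains is the open-chain `[CH2:2]=[S+:1][C-:8](COC)COC`. In it C2-S1 rises to a double bond, S1 bears a formal positive charge, and C8 bears a formal negative charge. Counted from the reactant at its lowest located minimum: electronic energies, gas phase, geometries from B3LYP-D3(BJ)/def2-SVP throughout. From M06-2X/def2-TZVP to ωB97M-V/def2-TZVP this step's barrier goes from 31.8 kcal/mol to 32.8 kcal/mol: by +1.0 kcal/mol. In its class the 36 steps computed alike have a median move of +1.8 kcal/mol; the middle eight tenths reach from +1.2 kcal/mol to +2.5 kcal/mol: this step lies under the lower end of that span. On a next step computed alike the M06-2X/def2-TZVP barrier and the class's median together estimate the barrier that ωB97M-V/def2-TZVP would give, allowance 0.7 kcal/mol: eight of ten or more of the counted steps lay inside. Taken as it is, this step's barrier at M06-2X/def2-TZVP misses the one at ωB97M-V/def2-TZVP by 1.0 kcal/mol; with the median added it reads 33.6 kcal/mol and misses by 0.8 kcal/mol: outside the allowance. The 36 steps counted include this step.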